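`CO[C@:10]12[CH:3]=[CH:1][C@H:8]([O:2][C:6]1=O)[CH:11]=[C:9]2C(F)(F)F>>CO[c:10]1[cH:3][cH:1][cH:8][cH:11][c:9]1C(F)(F)F.O=[C:6]=[O:2]`

`O=[C:6]1[O:2][C@@H:8]2[CH:1]=[CH:3][C@@:10]1(C(F)(F)F)[C:9](C(F)(F)F)=[CH:11]2>>O=[C:6]=[O:2].FC(F)(F)[c:10]1[cH:3][cH:1][cH:8][cH:11][c:9]1C(F)(F)F`

As drawn, from left to right, either reaction is a retro-Diels-Alder loss of carbon dioxide from the bicyclic adduct of a 2-pyrone and an alkyne.

The single change between the two structures is the group on C10: the methoxy member carries a methoxy group on that atom, and the trifluoromethyl member carries a trifluoromethyl group there. C10 is itself a reacting atom, one end of a bond that breaks. The rest of the two drawings is identical, including a second trifluoromethyl group, which stands on C9, next to C10, in both members. Each reactant is a bridged bicycle with C10 and C8 as its bridgeheads. Three two-atom bridges join them: C3 and C1, linked by a double bond; C11 and C9, also linked by a double bond; and C6 and O2, a lactone bridge in which C6 carries a carbonyl oxygen and is bonded to C10, while O2 is bonded to C8. In both members two bonds break, C10-C6 and C8-O2, and no bond forms. O2-C6 rises to a double bond, and C6, O2 and the carbonyl oxygen leave as carbon dioxide. The carbons C10, C3, C1, C8, C11 and C9 remain as a benzene ring. The methoxy member's ring bears a methoxy group on C10 and a trifluoromethyl group on C9; the trifluoromethyl member's ring bears a trifluoromethyl group on each of these two atoms.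

The barriers are given in electronic energy, all of them at B3LYP-D3(BJ)/def2-SVP; which barrier is the lower is said only for gaps over 1.0 kcal/mol; each structure is the one optimised in the gas phase, with the solvent model added by a single-point calculation; the zero of both barriers is the reactant at its lowest located minimum.

The barriers in the gas phase are 12.8 kcal/mol for the methoxy member and 15.0 kcal/mol for the trifluoromethyl member: the two lie 2.2 kcal/mol apart, and the methoxy member has the lower barrier.

For the methoxy member the barrier in a conductor-like polarizable continuum model of acetonitrile is 12.2 kcal/mol, for the trifluoromethyl member it is 14.4 kcal/mol: the two lie 2.2 kcal/mol apart, and the methoxy member has the lower barrier.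

Set against the gas phase, the conductor-like model of acetonitrile moves the methoxy member's barrier by -0.6 kcal/mol and the trifluoromethyl member's by -0.6 kcal/mol: taken as the trifluoromethyl member's barrier less the methoxy member's, the gap is +2.2 kcal/mol before the change and after, the same to the tenth.

Among 329 counted pairs that 247 reactions of the class form, the same change of medium moves a barrier by 1.0 kcal/mol in the median and a pair's gap by 0.4 kcal/mol, sizes without sign; eight of ten gaps move by 0.7 kcal/mol or less; taken over the 129 pairs whose gap is called in the gas phase: the same order in the conductor-like model of acetonitrile in 109, the other order in none, too close to call in 20; the class's count takes in this pair too.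

When a further pair of the class is taken up, the gap in the gas phase carries over to the conductor-like model of acetonitrile as it is, within 0.7 kcal/mol in eight cases of ten; a barrier by itself moves by 1.0 kcal/mol in the median, at least twice as far as a gap (0.4 kcal/mol); these numbers are on the change of medium alone, not on how true the continuum model is.

Here the gap moves by 0.0 kcal/mol, which is within the allowance of 0.7 kcal/mol; the pair's order holds: the methoxy member has the lower barrier in the gas phase and in the conductor-like model of acetonitrile.

How often such an estimate holds was counted on some computed cases of the class; for further cases it may hold less often.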